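Looking at `C[C@H]1CC1(C)C`, the forecaster thought first of a cyclic shift of six electrons around a six-atom array. The reaction as drawn is `C[C:3]1([CH3:4])C[C@@H:7]1[CH3:6]>>C[C:3](C[CH:7]=[CH2:6])=[CH2:4].[H][H]`. Reading the labels off it: C3 and C7 are neighbours in a three-membered ring, C3 bears the methyl carbon C4 with H4, and C7 bears the methyl carbon C6 with H6. Between reactant and products, C4-H4 breaks, C6-H6 breaks and the ring bond C7-C3 breaks, while H6-H4 forms. The products are `[CH2:6]=[CH:7]C[C:3](=[CH2:4])C` and `[H][H]`; in the drawn diene C3-C4 rises to a double bond, and C6-C7 rises to a double bond.

Now the forecaster's argument, kept short for my own later use. The forecaster reasoned that the cyclic array should help the step. It also reasoned that the demand would be great, since two carbon-hydrogen bonds and one carbon-carbon bond would have to loosen. In the forecaster's view the compensation would come from the new bond between the two hydrogens, from two new pi bonds and from opening the small ring. The forecaster judged that taking dihydrogen out of a saturated hydrocarbon should cost energy, and that the ring opening would repay only part of it. From this the forecaster inferred that the transition state should lie toward the product side. The carbon-hydrogen bonds were expected to be well stretched there, and the hydrogen-hydrogen distance was expected to be short, close to that of dihydrogen. For the barrier the forecaster expected a value below that of plain alkane dehydrogenation but above what pericyclic steps usually ask.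

Bond orders (Wiberg, IAO basis) and IAO charges are ours, at B3LYP-D3(BJ)/def2-SVP on the geometries of the data set of Grambow, Pattanaik and Green, as is any energy named at that level. The saddle point and the energies at ωB97X-D3/def2-TZVP are that set's own: electronic energies in the gas phase, each side as the set optimised it, the molecules of a side together as one complex. The set checked that the motion of the imaginary mode fits the bonds that change, and it reports no path followed down from the saddle point.

Geometry comes before energy in these notes. At the saddle point the reacting atoms form a ring of six atoms. The new bond is my opening item: the optimised structure has H6-H4 at 0.90 Å at the transition state, to set against H6-H4 at 0.75 Å in the products' complex. On this distance, the blind forecast of 0.93 Å for H6-H4 at the transition state came out 0.03 Å too long, which counts as a hit. Next the methyl bond on the C7 side: the calculation finds C6-H6 at 1.09 Å in the reactant and C6-H6 at 1.54 Å at the transition state. The forecast of 1.52 Å for C6-H6 came out 0.02 Å too short, which counts as a hit. The other methyl bond shows C4-H4 at 1.09 Å in the reactant and C4-H4 at 1.52 Å at the transition state. The ring bond has C7-C3 at 1.50 Å in the reactant and C7-C3 at 2.07 Å at the transition state.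

Then the bond orders, which say how far each bond has changed at the saddle point. For the three breaking bonds: C6-H6 has made 64% of its change in bond order, C7-C3 has made 65% of its change in bond order, and C4-H4 has made 63% of its change in bond order. C6-H6, C7-C3 and C4-H4 are about equally far along at the transition state. For the forming bond, H6-H4 has made 54% of its change in bond order at the transition state. As an overall figure, on average the four forming and breaking bonds stand at 61% of their change in bond order, and the computed bond orders yield a synchronicity of 0.96 at the transition state. The two remaining carbon-carbon bonds of the six-atom ring appear as C6-C7 with a bond order of 1.54 at the transition state and C3-C4 with a bond order of 1.49. Regarding where the saddle point sits, the blind forecast that the transition state would be late holds: the saddle point is late.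

A quick note on the hydrogens' charges: H6 carries a charge of 0.13 e on H6 in the reactant and a charge of 0.02 e on H6 at the transition state. H4 carries a charge of 0.13 e on H4 in the reactant and a charge of 0.03 e on H4 at the transition state.

Energies to close. The step comes with a 36.6 kcal/mol reaction energy. For the way back there is a 40.0 kcal/mol reverse barrier above the products' complex. In the forward direction the data set has a barrier above the reactant that comes to 76.6 kcal/mol. Set against that number, the blind forecast of 65.0 kcal/mol for the barrier came out 11.6 kcal/mol too low.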